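What changes, atom by atom, between the two sides of this step?

Look at the groups around the reacting atoms in `CC[C@H:6]([CH2:8]C(F)(F)F)[O:5][C:7](SC)=[S:4]>>CC/[CH:6]=[CH:8]/C(F)(F)F.CS[C:7](=[O:5])[SH:4]`: C6 carries an ethyl group and one hydrogen, and its neighbour C8 carries the trifluoromethyl group and two hydrogens, one of them named H8.

The step drawn here, read from left to right, is a Chugaev elimination.

The left side is a single molecule. Its oxygen O5 links C6 to C7, and C7 carries a methylthio group and a double bond to the sulfur S4. C6 is a stereocentre as drawn. The right side has two molecules. One is an alkene, with the ethyl group on C6 and the trifluoromethyl group on C8, drawn trans across the double bond. The other is built on C7, which holds O5 by a double bond, the methylthio group, and S4, and S4 bears the former H8.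

H8 passes from C8 to S4, and H8-S4 is the new bond. H8-C8 and C6-O5 break. C8-C6 rises to a double bond, O5-C7 rises to a double bond, and C7-S4 drops to a single bond. At the transition state the reacting atoms form a ring of six atoms.

Both levels are run on one set of geometries, from B3LYP-D3(BJ)/def2-SVP; the comparison is of electronic energies in the gas phase; by reaction energy is meant the difference between the separate, relaxed molecules of the two sides.

This step's reaction energy is 18.0 kcal/mol at B3LYP-D3(BJ)/def2-SVP and 14.3 kcal/mol at ωB97M-V/def2-TZVP; that is a shift of -3.7 kcal/mol.

For this class (224 counted steps), the shift has its median at -2.2 kcal/mol; -3.4 kcal/mol to -0.6 kcal/mol holds eight of ten; not among those counted, this step lies under that span.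

Given a further step of the class, the estimate of the reaction energy at ωB97M-V/def2-TZVP is the value at B3LYP-D3(BJ)/def2-SVP less 2.2 kcal/mol, give or take 1.6 kcal/mol, that span's farthest reach from its median; the margin tells how well the one level can stand in for the other in this class, not how accurate either is; a margin of more than half the median (1.6 kcal/mol on 2.2 kcal/mol) leaves the sign of the shift settled in eight cases of ten and its size open between -3.4 kcal/mol and -0.6 kcal/mol: what carries over is which way, not how far.

For this step the rule yields 18.0 kcal/mol less 2.2 kcal/mol, that is 15.8 kcal/mol; the value computed at ωB97M-V/def2-TZVP is 14.3 kcal/mol; the two values lie 1.5 kcal/mol apart, inside the margin; if the 2.2 kcal/mol is left out, the gap comes to 3.7 kcal/mol; a step beyond the span's end nearer the median can still lie inside the margin, which is the span's longer side.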